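In `[H]/N=[C:7](\N)[CH:5](/[C:2](C)=[N:4]/[H])[NH2:1]>>[H]/N=[C:7](\N)[C:2](C)([NH2:4])/[CH:5]=[N:1]/[H]` the bonds to be made are C2-C7 and N4-H1, and the bonds to be broken are C5-C7 and N1-H1. Steps of two public data sets, computed anew, with the same pattern of forming, breaking and order-changing bonds between the same elements make up its class.

What is the reactant? In `[H]/N=[C:7](\N)[CH:5]([NH2:1])/[C:2](C)=[N:4]/[H]` a chain of three carbons runs C7, C5, C2. The middle carbon, C5, bears one hydrogen and the amino nitrogen N1, whose two hydrogens include H1. C7 is the carbon of an amidine group: it bears one imino nitrogen and one amino nitrogen, and neither of these two nitrogens is a reacting atom. C2 is an imine carbon: it bears a methyl group and a double bond to N4, and N4 carries one hydrogen. Neither the reactant nor the product has a formal charge, and the two are isomers.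

What happens to the carbon skeleton? C7 passes from C5 to C2, and it takes its two nitrogens with it. C5 and C2 stay bonded to each other on both sides of the arrow.

What happens to the hydrogen? H1 passes from N1 to N4, so it ends on the nitrogen of the other carbon. The reacting atoms form a ring of six atoms at the saddle point.

What is new in the product? In `[H]/N=[C:7](\N)[C:2](C)([NH2:4])/[CH:5]=[N:1]/[H]`, C2 bears four groups that are not hydrogen: the methyl group, the amidine group through C2-C7, the amino group of N4, and C5. C2-N4 drops to a single bond. C5-N1 rises to a double bond, so C5 is now an imine carbon with its one hydrogen, and N1 keeps one hydrogen.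

On geometries from B3LYP-D3(BJ)/def2-SVP throughout: electronic energies in the gas phase, with barriers from the minimum at the reactant end of the path.

+0.9 kcal/mol: by so much this step's barrier moves from M06-2X/def2-TZVP, 56.0 kcal/mol, to ωB97M-V/def2-TZVP, 56.9 kcal/mol.

Over 42 steps of the class, computed alike, that change has a median of +0.7 kcal/mol; its middle eight tenths run from -0.6 kcal/mol to +1.6 kcal/mol: this step lies inside that span.

The barrier at M06-2X/def2-TZVP with the class's median added came within 1.3 kcal/mol of the barrier at ωB97M-V/def2-TZVP in eight of ten or more of these steps: allow for as much on a next step of the class.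

This step's own sum, 56.7 kcal/mol, misses its barrier at ωB97M-V/def2-TZVP by 0.2 kcal/mol: within the allowance; taken as it is, the barrier at M06-2X/def2-TZVP misses that at ωB97M-V/def2-TZVP by 0.9 kcal/mol; this step is one of the 42 steps counted.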